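The bonds to be made and broken in `C[CH:7]([CH3:1])[C@@H:2](C)[OH:6]>>C[CH:7]=[CH2:1].C[CH:2]=[O:6].[H][H]` are H1-H6 on the one hand and C1-H1, C7-C2 and O6-H6 on the other: what barrier does the calculation give for this step, and what does that say for a next step of its kind?

The class of this step gathers steps that start from one molecule, drawn from two public data sets and recomputed alike, in each of which, as here, a hydrogen-hydrogen bond forms, a carbon-carbon bond breaks, a carbon-hydrogen bond breaks, a hydrogen-oxygen bond breaks, a carbon-carbon single bond becomes a double bond and a carbon-oxygen single bond becomes a double bond. Of a structure only the changing bonds, and which of them have an atom in common, decide on membership; 8 non-hydrogen atoms is the largest member's size.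

The reactant `C[CH:7]([CH3:1])[C@@H:2](C)[OH:6]` is a secondary alcohol, a single molecule with no ring and no multiple bond, and C2 is its one stereocentre as drawn. C2 bears the hydroxyl oxygen O6, a methyl group and one hydrogen, and its fourth bond goes to C7. C7 is a methine carbon that carries two methyl groups, and C1 is the carbon of one of them. H1 is one of the three hydrogens on C1, and H6 is the hydroxyl hydrogen on O6. C7-C2 breaks, which splits the skeleton into a three-carbon fragment and a two-carbon fragment. At the saddle point the reacting atoms C1, C7, C2, O6, H6 and H1 form a ring of six atoms. The products are propene `C[CH:7]=[CH2:1]`, acetaldehyde `C[CH:2]=[O:6]` and dihydrogen `[H][H]`. C7-C1 rises to a double bond, with C1 now a terminal methylene and C7 bearing a methyl group and one hydrogen. C2-O6 rises to a double bond, with C2 now bearing a methyl group and one hydrogen.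

Electronic energies in the gas phase, barriers from the minimum at the reactant end of the path; both levels on geometries from B3LYP-D3(BJ)/def2-SVP. This step's barrier is 90.3 kcal/mol at M06-2X/def2-TZVP and 90.6 kcal/mol at ωB97M-V/def2-TZVP: it moves by +0.3 kcal/mol. Eight of ten of the 42 steps of its class computed alike show a move between -1.0 kcal/mol and +0.6 kcal/mol, with a median of +0.2 kcal/mol: this step lies inside that span. The class's median move is small, +0.2 kcal/mol, so it is the allowance that counts; the barrier at ωB97M-V/def2-TZVP of a next step computed alike is estimated by its barrier at M06-2X/def2-TZVP with the class's median added, give or take 1.2 kcal/mol: eight of ten or more of the counted steps lay inside. This step's own barriers, 90.3 kcal/mol at M06-2X/def2-TZVP and 90.6 kcal/mol at ωB97M-V/def2-TZVP, differ by 0.3 kcal/mol; the class's median added gives a sum of 90.5 kcal/mol, 0.1 kcal/mol away: within the allowance. This step is itself among the 42 steps counted.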